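The bonds to reckon with in `CCC(=O)[C:9]1=[CH:8][CH:2]=[CH:3][CH2:7][S:5](=O)(=O)[CH2:4]1>>CCC(=O)[C:9](/[CH:8]=[CH:2]\[CH:3]=[CH2:7])=[CH2:4].O=[S:5]=O` are C7-S5 and C4-S5, the two that break.

The step drawn here, read from left to right, is a cheletropic loss of sulfur dioxide from a 2,7-dihydrothiepine 1,1-dioxide to a hexa-1,3,5-triene whose middle double bond is cis along the chain.

The starting molecule, `CCC(=O)[C:9]1=[CH:8][CH:2]=[CH:3][CH2:7][S:5](=O)(=O)[CH2:4]1`, is a seven-membered ring of six carbons and one sulfur, with the atoms in the order S5, C4, C9, C8, C2, C3, C7 and back to S5. S5 carries two oxygens, each doubly bonded. Its ring neighbours C4 and C7 are methylene carbons, each with two hydrogens. The ring double bonds are C9-C8 and C2-C3. C8, C2 and C3 bear one hydrogen each, and C9 carries a propanoyl group, a ketone with an ethyl group on its carbonyl carbon.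

Two molecules stand on the product side. One is `O=[S:5]=O`, which is S5 with its two oxygens and bonded to no carbon. The other is the open chain `[CH2:7]=[CH:3]/[CH:2]=[CH:8]\[C:9](=[CH2:4])C(=O)CC`. In the chain, C8-C9 drops to a single bond and C3-C2 drops to a single bond, while C9-C4, C2-C8 and C7-C3 each rise to a double bond. C4 and C7 are now the two methylene ends of the chain, and the ketone group stands on C9, next to the C4 end. No pair of atoms that was unbonded on the left is joined on the right.

The geometries come from B3LYP-D3(BJ)/def2-SVP and stay the same at both levels; reaction energies are differences between the separate, relaxed molecules of the two sides; electronic energies in the gas phase are used throughout. At B3LYP-D3(BJ)/def2-SVP this step's reaction energy is 17.7 kcal/mol; at B3LYP-D3(BJ)/def2-TZVP it is 19.8 kcal/mol; that is a shift of +2.1 kcal/mol. In this class, with 137 steps counted, the same change of level shifts the reaction energy by +3.2 kcal/mol in the median, by +1.7 kcal/mol to +3.9 kcal/mol in eight of ten; this step, one of those counted, lies inside that span. As to a further step of the class, its reaction energy at B3LYP-D3(BJ)/def2-SVP plus 3.2 kcal/mol stands for the one at B3LYP-D3(BJ)/def2-TZVP, with a margin of 1.5 kcal/mol (how far the span above reaches from its median); such a margin covers the move from one level to the other and says nothing of the error left at the second. For this step the rule yields 17.7 kcal/mol plus 3.2 kcal/mol, that is 20.9 kcal/mol; the value computed at B3LYP-D3(BJ)/def2-TZVP is 19.8 kcal/mol, a gap of 1.1 kcal/mol, inside the margin.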